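Two bonds change in `c1[n:8]c2[nH]ccc2cc1C#Cc1c(F)cccc1F.[CH3:4][Br:6]>>C(#Cc1c(cccc1F)F)c1cc2c([nH]cc2)[n+:8](c1)[CH3:4].[Br-:6]`: N8-C4 forms and C4-Br6 breaks. In kind, the step is a displacement of halide from an alkyl halide by a pyridine-type ring nitrogen. N8 belongs to the six-membered ring, which is fused to a five-membered ring with a hydrogen-bearing nitrogen. In the substrate, N8 carries neither a hydrogen nor a charge; in the product, it carries the methyl group and a formal positive charge. C4 is the carbon of that methyl group, bonded to Br6 in the bromomethane, and Br6 stands on the product side as bromide. The alkyne and the difluorophenyl group keep their connections on both sides. How high is the saddle point between these two sides? Which kind of energy and which zero are meant when one speaks of the barrier? Throughout, gas-phase electronic energy is meant, counted from the separated molecules, if nothing else is said. A neural network potential named OrbMol v2 supplied the geometries and energies. On this footing, this step has a barrier of 29.3 kcal/mol, in electronic energy, above the separated molecules. The next question concerns free energy. In the treatment of low modes after Grimme, the entropy of each vibration lies between that of a harmonic oscillator and that of a free rotor, nearer the rotor the softer the vibration, while zero-point energy and enthalpy stay harmonic. In free energy, the same saddle point has a barrier of 41.5 kcal/mol, in free energy (low modes after Grimme, at 298 K and 1 atm), above the separate molecules. Put as a shift, the barrier counted from the separated molecules rises by 12.2 kcal/mol when free energy replaces electronic energy. Where does the count begin? The separated molecules offer one zero, and the two partners held as a pair offer a second. The computation gives a barrier of 31.5 kcal/mol, in electronic energy, above the complex of the two partners. Between the two zeros, from the complex of both partners the electronic barrier is 2.2 kcal/mol higher than from the separate molecules. The corresponding free-energy figure is a barrier of 34.0 kcal/mol, in free energy, above the partners' complex. A single starting conformer lies behind the barrier. The potential stands in for ωB97M-V/def2-TZVPD.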